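In `C=CC[N:8]=[N+:4]=[N-:3].C/[CH:2]=[CH:7]/OC(F)(F)F>>C=CC[N:8]1[N:4]=[N:3][C@@H:7](OC(F)(F)F)[C@@H:2]1C`, the reacting atoms form a ring of five at the saddle point: N8, N4, N3, C7 and C2. The step drawn here, read from left to right, is a 1,3-dipolar cycloaddition of an azide to an alkene.

Reading the drawing the way I read any scheme, N8, the nitrogen carrying the allyl chain, bonds to C2, the alkene carbon carrying the methyl group. N3, the end nitrogen of the chain, bonds to C7, the carbon carrying the oxygen with its trifluoromethyl group. So two bonds form, N8-C2 and N3-C7. N8-N4 drops to a single bond, and C2-C7 drops to a single bond. The double bond of the allyl chain is drawn alike on both sides.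

The saddle point and the minima on both sides were optimised at B3LYP-D3(BJ)/def2-SVP, and every other level here is a single point on those geometries. What I want to know about a step like this is how high the barrier is. What does the level of the geometry give, and what do the other levels give for the same structures? Unless something else is named, barriers are counted from the separated molecules and given in electronic energy, in the gas phase, at B3LYP-D3(BJ)/def2-SVP. The calculation gives a 16.2 kcal/mol barrier above the separated molecules, in electronic energy at B3LYP-D3(BJ)/def2-SVP in the gas phase. A single point on the same structures brings a 23.8 kcal/mol barrier above the separated molecules, in electronic energy at B3LYP/6-31G(d)//B3LYP-D3(BJ)/def2-SVP in the gas phase. The remaining single point brings a 25.9 kcal/mol barrier above the separated molecules, in electronic energy at ωB97X-D/def2-TZVP//B3LYP-D3(BJ)/def2-SVP in the gas phase.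

Now the other end of the step, the ring product `C=CCN1N=N[C@@H](OC(F)(F)F)[C@@H]1C`. What does the reaction itself come to, from the two starting molecules to that product? The optimised minima yield a reaction energy that comes to -30.0 kcal/mol between the separate, relaxed molecules of the two sides, in electronic energy at B3LYP-D3(BJ)/def2-SVP in the gas phase. The first single point has a reaction energy that comes to -23.3 kcal/mol between the separate, relaxed molecules of the two sides, in electronic energy at B3LYP/6-31G(d)//B3LYP-D3(BJ)/def2-SVP in the gas phase. The second single point has a reaction energy that comes to -29.4 kcal/mol between the separate, relaxed molecules of the two sides, in electronic energy at ωB97X-D/def2-TZVP//B3LYP-D3(BJ)/def2-SVP in the gas phase.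

How far do those barriers stand from the one at the level of the geometry? Set against B3LYP-D3(BJ)/def2-SVP, B3LYP/6-31G(d)//B3LYP-D3(BJ)/def2-SVP raises the barrier, counted from the separated molecules, by 7.6 kcal/mol; both barriers are in electronic energy in the gas phase. For the second single point, set against B3LYP-D3(BJ)/def2-SVP, ωB97X-D/def2-TZVP//B3LYP-D3(BJ)/def2-SVP raises the barrier, counted from the separated molecules, by 9.7 kcal/mol; both barriers are in electronic energy in the gas phase.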